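`N#C[C@H:7]1[C:3](=O)[CH:4]=[C:2]1F`

Which bond has to be broken here, which bonds have to change their order among C2, C3, C4 and C7, and does any bond have to be made? Read the step as drawn: `N#C[C@H:7]1[C:3](=O)[CH:4]=[C:2]1F>>N#C/[CH:7]=[C:2](\F)[CH:4]=[C:3]=O`. The step drawn here, read from left to right, is an electrocyclic ring opening of a cyclobutenone to a vinylketene.

What do you have on the left? A four-membered ring of carbons, running C7, C3, C4, C2 and back to C7. C3 is the carbonyl carbon: it carries a double bond to oxygen and has C7 and C4 as its ring neighbours. C4 bears one hydrogen and is joined to C2 by the ring double bond. C2 carries the fluorine. C7 is the saturated ring carbon, with one hydrogen and the cyano group, and it is a stereocentre as drawn.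

Now, what must go? C3-C7 breaks, and that opens the ring. No new pair of atoms becomes bonded in this step: the remaining three changes are changes of order along the chain that is left. C3-C4 rises to a double bond. C2-C7 rises to a double bond. C4-C2 drops to a single bond.

Where does that leave you on the right? The ring is gone, and with it the stereocentre at C7. You now have an open chain in which C3 bears two double bonds, one to oxygen and one to C4, and that is the ketene end. C7, with its hydrogen and the cyano group, is doubly bonded to C2, and C2, with its fluorine, is singly bonded to C4.

Geometries from B3LYP-D3(BJ)/def2-SVP; on them electronic energies in the gas phase, barriers from the reactant at its lowest located minimum. +0.7 kcal/mol: by so much this step's barrier moves from M06-2X/def2-TZVP, 17.9 kcal/mol, to ωB97M-V/def2-TZVP, 18.6 kcal/mol. For that change the class's median is +0.8 kcal/mol over 578 steps computed alike; eight of ten lie between +0.4 kcal/mol and +1.2 kcal/mol; this step lies inside that span. A next step of this class computed alike: its barrier at M06-2X/def2-TZVP plus the class's median, give or take 0.4 kcal/mol, is what to expect at ωB97M-V/def2-TZVP: it held in eight of ten or more of these steps. For this step the sum is 18.7 kcal/mol and the barrier at ωB97M-V/def2-TZVP 18.6 kcal/mol: 0.1 kcal/mol apart, within the allowance.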